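Which bonds change in the step `O=[C:6]([N:2]=[N+:3]=[N-:1])[CH2:8]COc1ccccc1>>[N:1]#[N:3].O=[C:6]=[N:2][CH2:8]COc1ccccc1`, and how high is its barrier?

The bond to be made is C8-N2, and the bonds to be broken are C8-C6 and N2-N3. The reactant `[N-:1]=[N+:3]=[N:2][C:6](=O)[CH2:8]COc1ccccc1` is an acyl azide. C6 is the carbonyl carbon: it carries its oxygen by a double bond, and its two other neighbours are the methylene carbon C8 and the azide nitrogen N2. The azide chain runs from N2 through N3, which bears the formal plus charge, to N1, which bears the formal minus charge.

The two atoms that must join, C8 and N2, are both attached to C6, so the new bond spans two neighbours of one carbon. C8 changes its partner from C6 to N2 and takes its substituent with it: the second methylene group and the phenoxy group stay as drawn. The carbon chain of the reactant ends at C6; in the product a nitrogen, N2, stands between C8 and C6.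

In the same step the azide chain splits between N2 and N3. N3 and N1 leave as `[N:1]#[N:3]`: N3-N1 rises to a triple bond, and the formal charges of the chain are gone. What stays is the isocyanate `O=[C:6]=[N:2][CH2:8]COc1ccccc1`. C6-N2 rises to a double bond, and C6 ends with two neighbours, its oxygen and N2, each joined by a double bond. N2 has two neighbours on both sides of the arrow: C6 both times, with C8 in the place of N3. One molecule goes in, and two come out.

The height of the barrier for these changes comes from the calculation of the saddle point and the minima on both sides of it.

Energies are electronic, at B3LYP-D3(BJ)/def2-SVP; the barrier is counted from the minimum at the reactant end of the path; each number in a solvent rests on single points at the gas-phase geometries and is set against the gas phase; 0.5 kcal/mol or less counts as about the same.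

The calculation finds a barrier of 35.6 kcal/mol in the gas phase for this step.

With the conductor-like model, acetonitrile lowers the barrier by 0.3 kcal/mol; toluene lowers it by 0.2 kcal/mol: both count as about the same as in the gas phase.

With SMD, acetonitrile raises the barrier by 0.4 kcal/mol; toluene raises it by 0.3 kcal/mol: both count as about the same as in the gas phase.

The two continuum models part most for acetonitrile: SMD gives a barrier 0.7 kcal/mol higher than the conductor-like model.

The charges are IAO charges.

The labelled atoms are the carbonyl carbon C6, the methylene carbon C8 and the azide nitrogens N2, N3 and N1; at them C8-N2 forms, C8-C6 and N2-N3 break, C6-N2 rises to a double bond and N3-N1 rises to a triple bond.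

At the transition state the labelled atoms bear 0.43 e less charge, signs aside, than at the reactant end of the path.

In every 100 steps computed alike whose labelled atoms bear over 0.10 e less charge, signs aside, at the transition state, acetonitrile in the conductor-like model lowers the barrier in 31, raises it in 33 and leaves it about the same in 36: this step belongs to the 36 with about the same barrier; in SMD acetonitrile leaves this step's barrier about the same. B3LYP-D3(BJ)/def2-SVP puts this step's gas-phase barrier too high: on the same geometries ωB97M-V/def2-TZVP gives 27.2 kcal/mol.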